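What does one have in hand at the reactant end, with every bond still as drawn? Two molecules: `CC[C:5]#[N+:6][O-:3]` and `CO[C:1]1=[CH:7]CCC1=O`. In the nitrile oxide, C5 bears an ethyl group and is triply bonded to N6, which carries a formal positive charge; O3, at the end of the chain, carries the formal negative one. In the other partner, a ring of five carbon atoms holds a keto group and, next to it, the double bond C1-C7. C1 bears the methoxy group and C7 a hydrogen.

What must change to reach `CC[C:5]1=[N:6][O:3][C@H:7]2CCC(=O)[C@@:1]12OC`? C5-C1 forms and O3-C7 forms. C5-N6 drops to a double bond and C1-C7 drops to a single bond. C5, N6, O3, C7 and C1 are the reacting atoms, and they form a ring of five atoms at the transition state. The product has two rings that share C1 and C7.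

That much the drawings tell. They leave open what a sceptic wants to know. Is there a resting place on the way, or does the path run through? How high is the climb, and where on the path is its top? How far has each new bond come at a given point?

Two conventions have to be fixed, or the numbers mean nothing. On energies, barriers are counted from the complex of the two partners; unless something else is named they are given in electronic energy, in the gas phase, at B3LYP-D3(BJ)/def2-SVP. On bonds, by bond order is meant the Wiberg bond order in the IAO basis.

As to resting places, the path has a single stage.

Now along the path. On the way up, the things to look at are the two gaps, from C5 to C1 and from O3 to C7, and the price paid so far: at 24% of the stretch of the path in which the bonds change the electronic energy at B3LYP-D3(BJ)/def2-SVP in the gas phase is 18.7 kcal/mol above the complex of the two partners, with C5-C1 at 2.35 Å (bond order 0.14), O3-C7 at 2.26 Å (0.17).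

Where is the top? In the calculation, the transition state comes at 40% of the stretch of the path in which the bonds change, and judged by how far the bond changes have come, the transition state is early. How high is it? The optimised saddle point stands for a barrier of 21.2 kcal/mol in electronic energy above the complex of the two partners at B3LYP-D3(BJ)/def2-SVP in the gas phase. Does that figure depend on the method? A second evaluation on the same geometry yields a barrier of 23.0 kcal/mol in electronic energy above the complex of the two partners at ωB97M-V/def2-TZVP//B3LYP-D3(BJ)/def2-SVP in the gas phase.

When is each new bond at the middle of its change? For the carbon-carbon bond, C5-C1 reaches half of its change at 53% of the stretch of the path in which the bonds change; for the carbon-oxygen bond, O3-C7 reaches half of its change at 52% of that stretch.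

What remains to be checked lies beyond the top, where the same two gaps and the energy are again the things to inspect: at 75% of the stretch of the path in which the bonds change the electronic energy at B3LYP-D3(BJ)/def2-SVP in the gas phase is 4.6 kcal/mol above the complex of the two partners, with C5-C1 at 1.81 Å (bond order 0.72), O3-C7 at 1.79 Å (0.70).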